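On seeing `C[C:9](=O)[NH:8][C:5](O)=[C:2](C)C` and `[H]/[N:8]=[C:5](\O)[C:2](C)(C)[C:9](C)=O`, the forecaster thought of an acyl group that migrates within one molecule. The drawn structures carry that much by themselves. The acetyl carbon C9 is bonded to N8 in the starting material and to C2 in the product. N8 and C2 are both bonded to C5, so the four atoms N8, C5, C2 and C9 must close a ring while the group moves across. C2 bears two methyl groups, and C5 bears a hydroxyl group.

The forecaster reasoned that C2 should have nucleophilic character, fed by the lone pair on the nitrogen and by the hydroxyl group. It reasoned that the acetyl carbon would act as the electrophile, so that the shift would look like an internal addition to the acyl carbon while the nitrogen departs. The forecaster argued that a migration through four centres would demand a high barrier, since one bond to C9 would be made while another would be cleaved at the same carbon. It expected the tight angle at C9 and the two methyl groups on C2 to add to the cost. The barrier was expected above those of rearrangements through six centres, and it was expected below the cost of outright homolysis. For the geometry, the forecaster pictured the acetyl carbon roughly equidistant from N8 and C2. The breaking bond should be the somewhat shorter of the two, since the forecaster thought that bonds from carbon to nitrogen are shorter by nature and that the nitrogen would still bind the acyl group partly through conjugation. The forming bond should be a bit longer, with the quaternary centre expected to be incomplete. The forecaster judged both changes to be about equally advanced, so it concluded that the transition state should be central.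

Geometry is the natural place to start with the calculation. The saddle point is a ring of four reacting atoms, it has a single imaginary frequency of 470i cm-1, and the path has a single stage. The new bond to carbon appears in the optimised structure with C9-C2 at 1.97 Å at the transition state, against C9-C2 at 1.55 Å at the product end of the path. The blind forecast of 2.05 Å for C9-C2 at the transition state is 0.08 Å longer than the calculated value and counts as a hit. For the bond to nitrogen the reference point is N8-C9 at 1.39 Å at the reactant end of the path, and at the saddle point the calculation has N8-C9 at 1.62 Å at the transition state. On this second distance, the forecast of 1.95 Å for N8-C9 is 0.33 Å longer than the calculated value.

How far have the two bonds come in electronic terms? One convention is needed here: by bond order is meant the Wiberg bond order in the IAO basis, by charge the IAO charge, at B3LYP-D3(BJ)/def2-SVP. The computed structure shows a C9-C2 bond order of 0.49 at the transition state and an N8-C9 bond order of 0.69. Set against the two end points, C9-C2 has covered 52% of the way to its product bond order, and N8-C9 has covered 40% of the way to its product bond order. On average the two forming and breaking bonds stand at 46% of their change in bond order. As to where the saddle point lies along the path, the blind forecast that the transition state would be central holds: the transition state is central.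

The energies remain, and a further convention applies to them: energies are given in electronic energy at ωB97M-V/def2-TZVP//B3LYP-D3(BJ)/def2-SVP in the gas phase, unless something else is named, and a barrier is counted from the minimum at the reactant end of the path. The two minima are separated by a reaction energy in electronic energy between the minima at the two ends of the path at ωB97M-V/def2-TZVP//B3LYP-D3(BJ)/def2-SVP in the gas phase that comes to 1.4 kcal/mol. The climb to the four-membered saddle point comes out as a barrier of 49.0 kcal/mol in electronic energy above the minimum at the reactant end of the path at ωB97M-V/def2-TZVP//B3LYP-D3(BJ)/def2-SVP in the gas phase. The blind forecast of 36.0 kcal/mol for the barrier in electronic energy above the minimum at the reactant end of the path at ωB97M-V/def2-TZVP//B3LYP-D3(BJ)/def2-SVP in the gas phase lies 13.0 kcal/mol under the calculated value.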